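Which bonds have to be made and broken, label by label, in `FC(F)[C:5]1=[C:6](Cl)[CH2:7][C:8](=[O:9])[CH2:2]1>>[O+:9]#[C-:8].FC(F)[C:5]([C:6](Cl)=[CH2:7])=[CH2:2]`? The step drawn here, read from left to right, is a cheletropic loss of carbon monoxide from a cyclic ketone to a diene. Start with what you have on the left. The reactant is a five-membered ring of C2, C5, C6, C7 and C8. C8 is the carbonyl carbon, double-bonded to O9, and it has a methylene carbon on each side, C2 and C7. The ring's double bond joins C5 and C6. What sits on those two atoms? C5 bears a difluoromethyl group and C6 bears a chlorine atom. C2 and C7 carry two hydrogens each.

Now the changes. Does any bond have to be made from scratch? No: no two atoms that stand apart in the ketone end up bonded to each other. Which bonds break? C7-C8 and C2-C8, the two ring bonds at the carbonyl carbon. That takes C8 and O9 out of the ring as one molecule, carbon monoxide. The link between those two atoms stays: C8-O9 rises to a triple bond, drawn with a positive charge on O9 and a negative charge on C8. What becomes of the four carbons left behind? They form an open chain running C7, C6, C5, C2. C7-C6 rises to a double bond, C5-C2 rises to a double bond, and C6-C5 drops to a single bond. C7 and C2 are now the two methylene ends of the diene.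

Barriers from the reactant at its lowest located minimum, in electronic energy, in the gas phase, on geometries optimised at B3LYP-D3(BJ)/def2-SVP. 55.6 kcal/mol at B3LYP-D3(BJ)/def2-SVP, 57.5 kcal/mol at ωB97M-V/def2-TZVP: this step's barrier moves by +1.9 kcal/mol between the two. For that change the class's median is +2.5 kcal/mol over 378 steps computed alike; eight of ten lie between +1.2 kcal/mol and +3.4 kcal/mol; this step lies inside that span. What to allow for on a next step of this class computed alike: 1.3 kcal/mol around the barrier at B3LYP-D3(BJ)/def2-SVP with the class's median added, as in eight of ten or more of these steps. For this step too the sum came within the allowance: 58.1 kcal/mol, 0.6 kcal/mol from its barrier at ωB97M-V/def2-TZVP.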